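Start with the ring of six atoms in which the bonds change; the drawing gives you all of them: `CS[C:7](=[S:1])[O:8][CH2:6][C@@H:5](C)C(F)(F)F>>CS[C:7]([SH:1])=[O:8].C[C:5](C(F)(F)F)=[CH2:6]`. As drawn, from left to right, this step is a Chugaev elimination. Go round that ring once with me: H5, C5, C6, O8, C7, S1, and back to H5. What do you have on the left? One molecule, `CS[C:7](=[S:1])[O:8][CH2:6][C@@H:5](C)C(F)(F)F`, in which O8 links the methylene carbon C6 to C7, and C7 carries S1 as a double-bonded sulfur, along with a methylthio group. Which hydrogen takes part? H5, the single hydrogen on C5. That carbon also bears a methyl group and a trifluoromethyl group, and as drawn it is a stereocentre. What do you have on the right? Two molecules. The first, `CS[C:7](=[O:8])[SH:1]`, has S1 as a thiol sulfur carrying the former H5, and O8 as a carbonyl oxygen on C7. The second, `[CH2:6]=[C:5](C)C(F)(F)F`, is an alkene with a methylene end at C6, and C5 is a stereocentre no longer. Which bond is new? H5-S1 forms. Which are gone? H5-C5 breaks, and C6-O8 breaks, and that second cut is where the molecule parts into its two products. And the bonds that stay in place? C5-C6 rises to a double bond, O8-C7 rises to a double bond, and C7-S1 drops to a single bond. In this class one molecule becomes two; the level is B3LYP-D3(BJ)/def2-SVP in the gas phase, for geometries and harmonic frequencies too; a reaction energy here is the product side's energy less the reactant side's, taken between the separate, relaxed molecules of the two sides; free energies are for ideal gases at 298.15 K, each species at 1 atm. This step's reaction energy is 15.2 kcal/mol in electronic energy and -3.5 kcal/mol in free energy: a correction of -18.7 kcal/mol. By itself the entropy term is -14.1 kcal/mol: each of the two products has translation and rotation of its own, where the one reactant had a single share; the remaining -4.6 kcal/mol of the correction comes from zero-point energy and thermal enthalpy. Class aside, over 8,144 computed steps in which one molecule becomes two, none larger than 24 non-hydrogen atoms, the corrections centre on a median of -15.1 kcal/mol, with four in five between -17.1 kcal/mol and -13.3 kcal/mol; for a step whose class is not counted, that gives: electronic reaction energy less 15.1 kcal/mol, margin 2.0 kcal/mol. That margin comes from the steps counted, most of which lose a small molecule, and does not hold for every class: many steps that split a molecule take off about 18 kcal/mol. Within the class, over 152 counted steps, the correction has its median at -18.1 kcal/mol; -19.3 kcal/mol to -17.2 kcal/mol holds four of five; this step lies inside that range. To estimate the reaction energy in free energy of a further step of this class, take 18.1 kcal/mol off its electronic reaction energy and allow 1.2 kcal/mol, that range's farthest reach from its median; it is the correction's spread that the margin measures: how accurate the reaction energy is at this level is another matter. For this step the count of molecules alone leads to 0.1 kcal/mol, the calculation to -3.5 kcal/mol: a gap of 3.6 kcal/mol, outside the count's margin of 2.0 kcal/mol. The class's rule on this step: 15.2 kcal/mol less 18.1 kcal/mol gives -2.9 kcal/mol, 0.6 kcal/mol from the computed -3.5 kcal/mol, inside the class's margin of 1.2 kcal/mol; here the class's rule comes nearer.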